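Question: for the reaction `C1CC[CH:4]=[N+:8]([O-:5])C1.COC(=O)C[C:3]#[CH:9]>>COC(=O)C[C:3]1=[CH:9][O:5][N:8]2CCCC[C@@H:4]21`, where does the transition state lie, how high is the barrier, and how do the two new bonds change along the path?

The ring in which the bonds change has five atoms: C4, N8 and O5 from one partner, C3 and C9 from the other. In `C1CC[CH:4]=[N+:8]([O-:5])C1`, C4 carries one hydrogen and is joined by a double bond to N8. N8 bears the formal positive charge and holds O5, which bears the formal negative charge. The six-membered ring of this partner holds four methylene groups besides C4 and N8. In `COC(=O)C[C:3]#[CH:9]`, C3 and C9 are joined by a triple bond; C9 carries a hydrogen, and C3 carries a methylene group that leads to the methyl ester.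

Two bonds form: C4-C3 and O5-C9. C4-N8 drops to a single bond. C3-C9, triple on the left of the arrow, is drawn double on the right. In `COC(=O)C[C:3]1=[CH:9][O:5][N:8]2CCCC[C@@H:4]21`, the new five-membered ring of C3, C9, O5, N8 and C4 shares C4-N8 with the six-membered ring, and the ester side chain stays on C3.

The step drawn here, read from left to right, is a 1,3-dipolar cycloaddition of a nitrone to an alkyne.

Open are the height of the barrier and the way C4-C3 and O5-C9 develop. For the path, the level is B3LYP-D3(BJ)/def2-SVP in the gas phase, the energies are given in electronic energy and a barrier is counted from the complex of the two partners, unless something else is named. For the bonds, bond orders are Wiberg bond orders in the IAO basis and charges are IAO charges.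

The atoms to watch are C4 and C3 on one side, O5 and C9 on the other. Once 24% of the stretch of the path in which the bonds change lies behind, the electronic energy at B3LYP-D3(BJ)/def2-SVP in the gas phase has come to 13.5 kcal/mol above the complex of the two partners; C4-C3 measures 2.47 Å (bond order 0.14), O5-C9 measures 2.22 Å (0.18).

Where does the transition state lie? The transition state lies at 41% of the stretch of the path in which the bonds change. At this saddle point the calculation gives a 16.1 kcal/mol barrier at B3LYP-D3(BJ)/def2-SVP in the gas phase, in electronic energy, above the complex of the two partners. Beside it stands a 19.1 kcal/mol barrier at ωB97M-V/def2-TZVP//B3LYP-D3(BJ)/def2-SVP in the gas phase, in electronic energy, above the complex of the two partners.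

Which of C4-C3 and O5-C9 has come further at the transition state? C4-C3 and O5-C9 are about equally far along at the transition state. And how far have both come? The two forming bonds have made 31% of their change in bond order at the transition state, on average: by that measure (under 40% early, over 60% late) it is early; where it lies on the way, in per cent of the stretch, is another measure.

Do the two bonds change together along the path, or one after the other? Along the path C4-C3 and O5-C9 change together. Bond by bond, C4-C3 has made half of its change by 55% of the stretch of the path in which the bonds change, and O5-C9 has made half of its change by 56% of that stretch. The path runs in one stage.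

Turn again to C4 and C3, and to O5 and C9. Once 97% of the stretch of the path in which the bonds change lies behind, the electronic energy at B3LYP-D3(BJ)/def2-SVP in the gas phase has come to 28.3 kcal/mol below the complex of the two partners; C4-C3 measures 1.65 Å (bond order 0.91), O5-C9 measures 1.47 Å (0.98).

The point at 97% of that stretch is not the path's end: its energy stands 10.2 kcal/mol above the minimum at the product end of the path. The step has a -38.5 kcal/mol reaction energy at B3LYP-D3(BJ)/def2-SVP in the gas phase, in electronic energy, between the minima at the two ends of the path.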